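`C/[N+:3]([CH2-:9])=[CH:7]/C#N.C/[CH:6]=[CH:4]/C#N`

What has to change before a barrier can be discussed at all? Two bonds form: C7-C6 is a new bond, and C9-C4 is a new bond. C6-C4 is drawn double in the alkene and drops to a single bond in the product, and the N3-C7 double bond also becomes single.

The reaction is `C/[N+:3]([CH2-:9])=[CH:7]/C#N.C/[CH:6]=[CH:4]/C#N>>C[N:3]1[CH2:9][C@H:4](C#N)[C@@H:6](C)[C@H:7]1C#N`. One reactant, `C/[N+:3]([CH2-:9])=[CH:7]/C#N`, carries a positive nitrogen N3 between the methylene end C9, which bears the negative formal charge, and C7, which bears a cyano group. The other, `C/[CH:6]=[CH:4]/C#N`, has a methyl group on C6 and a cyano group on C4. The two ends of the first molecule meet the two alkene carbons, so a ring closes. The product `C[C@H]1[C@@H](C#N)N(C)C[C@@H]1C#N` holds a five-membered ring with one nitrogen in it. The transition state has the endo shape.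

How high does this saddle point stand, and from which zero is the height taken? Is there a single figure for it, or one for every way of evaluating the energy? A convention has to come before any figure. In what comes next, barriers are counted from the separated molecules; unless something else is named they are given in electronic energy, in the gas phase, at ωB97M-V/def2-TZVP//B3LYP-D3(BJ)/def2-SVP.

Under that convention the saddle point shows a barrier in electronic energy above the separated molecules at ωB97M-V/def2-TZVP//B3LYP-D3(BJ)/def2-SVP in the gas phase that comes to -1.4 kcal/mol.

What do other levels make of the very same geometries? Set side by side, keeping the structures of the saddle point and of the minima on both sides as B3LYP-D3(BJ)/def2-SVP gave them, the barrier in electronic energy above the separated molecules in the gas phase is -4.2 kcal/mol at B3LYP-D3(BJ)/def2-SVP, -3.7 kcal/mol at M06-2X/6-311+G(d,p), -1.6 kcal/mol at M06-2X/def2-TZVP, -2.9 kcal/mol at PBE0-D3(BJ)/def2-TZVP and -1.4 kcal/mol at ωB97M-V/def2-TZVP.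

How does each stand against the level that produced the geometries? Taking them one at a time, going from B3LYP-D3(BJ)/def2-SVP to M06-2X/6-311+G(d,p)//B3LYP-D3(BJ)/def2-SVP, in electronic energy in the gas phase, moves the barrier, counted from the separated molecules, by 0.6 kcal/mol, which counts as about the same. With the other basis for that functional, going from B3LYP-D3(BJ)/def2-SVP to M06-2X/def2-TZVP//B3LYP-D3(BJ)/def2-SVP, in electronic energy in the gas phase, raises the barrier, counted from the separated molecules, by 2.6 kcal/mol. For the remaining one, going from B3LYP-D3(BJ)/def2-SVP to PBE0-D3(BJ)/def2-TZVP//B3LYP-D3(BJ)/def2-SVP, in electronic energy in the gas phase, raises the barrier, counted from the separated molecules, by 1.3 kcal/mol.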